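A: How high is the barrier in this amide?

B: Take the drawing first. `c12c[c:4]([cH:6]nc1ccc(C(C)(C)C)c2)[NH:3][C:1](=[O:2])[C@@H:7]1NC[C@H](C1)CN`

A: I see a quinoline with a tert-butyl group on its benzene ring. On the other ring, C4 sits beside C6, and C6 is bonded to the ring nitrogen. C4 carries the amide nitrogen N3, which also holds H3. The carbonyl carbon C1 carries O2 and joins C7 of a pyrrolidine ring, and that ring bears an aminomethyl group.

B: What happens here is a rotation around the carbon-nitrogen bond in an N-aryl amide. Two groups sit on each end of C1-N3: O2 and C7 on the carbon, C4 and H3 on the nitrogen. No bond forms or breaks along the way, and one drawing serves for both ends. The structures and energies were produced by OrbMol v2, which is a neural network potential.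

A: The drawing leaves several things open. Which group faces O2 at each end of the path?

B: The side of O2 is held by C4 at the outset and by H3 at the finish. The dihedral angle O2-C1-N3-C4 moves from about 5° at the outset to -62° at the top and to about 175° at the finish. The torsion O2-C1-N3-H3 reads 64° at the top, against about 175° at the outset and about 5° at the finish.

A: Where do those two groups stand midway?

B: At the top C4 and H3 straddle the carbonyl plane and lean toward O2.

A: Does N3 stay planar throughout?

B: The sum of the three bond angles at N3 moves from 359° through about 335° at the top to 360°.

A: What happens to the bonds around C1?

B: At the top C1-N3 stands at 1.45 Å; it is 1.37 Å at the outset and 1.37 Å at the finish. C1-O2 is 1.21 Å at the outset, 1.20 Å at the top and 1.22 Å at the finish. At the top C1-C7 reads 1.51 Å; it is 1.53 Å at the outset and 1.52 Å at the finish.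

A: Does the quinoline hold still while the amide turns?

B: A turn about C4-N3 comes with the motion. The tilt about C4-N3, counted from flat, reads about 40° at the top, against about 35° at the outset and about 70° at the finish.

A: What was your method trained to reproduce?

B: OrbMol v2 approximates ωB97M-V in def2-TZVPD.

A: Then back to my first question: what is the barrier?

B: Barriers start from the first minimum, as gas-phase electronic energy. The path crosses a saddle point 14.7 kcal/mol above the start. A single initial conformer stands behind the barrier.

A: How do the two ends compare in energy?

B: End minus start comes to 0.7 kcal/mol, and the two count as level.

A: Is there a second route for this turn?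

B: Only one of the two ways over the top was followed.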